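What changes in the step `C[c:3]1nc[cH:2][n:1][n:4]1.Br[C:9]#[CH:7]>>C[c:3]1nc[cH:2][cH:7][c:9]1Br.[N:1]#[N:4]`, and what margin do I keep on a further step of its class?

C3-C9 and C2-C7 have to be made, and C3-N4 and N1-C2 have to be broken. As drawn, from left to right, this step is a Diels-Alder reaction of a triazine or pyridazine with an alkyne in which dinitrogen leaves in the same kinetic step. From the saddle point the path followed at this level leads down to the aromatic ring and dinitrogen and passes the bicyclic adduct's geometry without stopping at a minimum.

Now take each molecule in turn. The first reactant is a six-membered ring of three nitrogen atoms and three carbon atoms. N1 and N4 are bonded to each other, and the third nitrogen carries no label. C3 bears the methyl group and is bonded to N4 and to that third nitrogen. C2 bears a hydrogen and is bonded to N1. The second reactant is bromoacetylene, an alkyne of two carbon atoms: C9 bears the bromine, C7 bears a hydrogen, and C9-C7 is drawn as a triple bond. The bond C3-C9 joins the carbon with the methyl group to the carbon with the bromine, and the bond C2-C7 joins two carbons that each bear a hydrogen. Two molecules stand on the product side. One is a bromomethylpyridine, a six-membered ring with one nitrogen atom, and C9-C7 is one of its ring bonds. The other is dinitrogen, made of N1 and N4, with N4-N1 drawn as a triple bond.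

Both levels are run on one set of geometries, from B3LYP-D3(BJ)/def2-SVP; a reaction energy is the difference between the separate, relaxed molecules of the two sides; electronic energies in the gas phase are used throughout. This step's reaction energy reads -105.4 kcal/mol at M06-2X/def2-TZVP and -106.6 kcal/mol at ωB97M-V/def2-TZVP: the reaction energy shifts by -1.2 kcal/mol. Among the 156 steps counted for this class, shifts run from -2.0 kcal/mol to -0.8 kcal/mol in eight cases of ten, with a median of -1.3 kcal/mol; among those counted, this step lies inside that span. For a further step of this class, take 1.3 kcal/mol off the value at M06-2X/def2-TZVP, and the result estimates its reaction energy at ωB97M-V/def2-TZVP, with a margin of 0.7 kcal/mol, as far as that span reaches from the median; what the margin covers is the shift's spread among the counted steps, not the error of either level. This step by the rule: -105.4 kcal/mol less 1.3 kcal/mol comes to -106.7 kcal/mol, against -106.6 kcal/mol at ωB97M-V/def2-TZVP; 0.1 kcal/mol apart, inside the margin.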